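Question: for the cycloaddition `CO/[CH:9]=[CH:5]/[CH:7]=[CH2:3].C=CC(=O)[CH:4]=[CH2:1]>>C=CC(=O)[C@@H:4]1[CH2:3][CH:7]=[CH:5][C@@H:9](OC)[CH2:1]1`, how high is the barrier at each of the levels applied to one set of optimised structures, and how does each value stand against the level of the geometry?

Two bonds have to be made. C3-C4 forms between the methylene end of `[CH2:3]=[CH:7]/[CH:5]=[CH:9]/OC` and the carbon of `C=CC(=O)[CH:4]=[CH2:1]` that sits next to the carbonyl group. C9-C1 forms between the carbon that bears the methoxy group and the methylene end of the reacting vinyl group. No bond is broken outright. Of the two double bonds of the methoxy-substituted partner, C3-C7 drops to a single bond and C5-C9 drops to a single bond, while C7-C5 between them rises to a double bond. In the other partner C4-C1 drops to a single bond. The second vinyl group and the carbonyl group of that partner appear unchanged in the product `C=CC(=O)[C@@H:4]1[CH2:3][CH:7]=[CH:5][C@@H:9](OC)[CH2:1]1`, a cyclohexene as drawn, with the methoxy group on C9 and the acyl group on C4.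

At the saddle point the reacting atoms C3, C7, C5, C9, C1 and C4 make up a ring of six atoms, and the arrangement located is the exo one, with the carbonyl group s-cis to the reacting C4-C1 double bond. This saddle point and the minima on both sides were optimised at B3LYP-D3(BJ)/def2-SVP in the gas phase; each further level is a single point on those structures.

What stays open is a matter of numbers. How high is the barrier at the level of the geometry? What does each further level make of it? Which way, and by how much, does each stand off from the starting value?

The convention comes before any value: energies are given in electronic energy at B3LYP-D3(BJ)/def2-SVP in the gas phase, unless something else is named, and a barrier is counted from the separated molecules. For the approach of the two molecules the optimisation itself yields a 10.6 kcal/mol barrier in electronic energy above the separated molecules at B3LYP-D3(BJ)/def2-SVP in the gas phase. The single point that comes next in the series has a 19.7 kcal/mol barrier in electronic energy above the separated molecules at B3LYP/6-31G(d)//B3LYP-D3(BJ)/def2-SVP in the gas phase. With the triple-zeta basis set the same step shows a 13.8 kcal/mol barrier in electronic energy above the separated molecules at B3LYP-D3(BJ)/def2-TZVP//B3LYP-D3(BJ)/def2-SVP in the gas phase. The fourth evaluation returns a 16.7 kcal/mol barrier in electronic energy above the separated molecules at ωB97M-V/def2-TZVP//B3LYP-D3(BJ)/def2-SVP in the gas phase.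

The reaction energy is taken at the same four levels. The level of the geometry has a reaction energy in electronic energy between the separate, relaxed molecules of the two sides at B3LYP-D3(BJ)/def2-SVP in the gas phase that comes to -40.4 kcal/mol. Then comes a reaction energy in electronic energy between the separate, relaxed molecules of the two sides at B3LYP/6-31G(d)//B3LYP-D3(BJ)/def2-SVP in the gas phase that comes to -32.1 kcal/mol. The third entry is a reaction energy in electronic energy between the separate, relaxed molecules of the two sides at B3LYP-D3(BJ)/def2-TZVP//B3LYP-D3(BJ)/def2-SVP in the gas phase that comes to -33.9 kcal/mol. The fourth is a reaction energy in electronic energy between the separate, relaxed molecules of the two sides at ωB97M-V/def2-TZVP//B3LYP-D3(BJ)/def2-SVP in the gas phase that comes to -43.2 kcal/mol.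

Now the shifts of the barrier against the geometry's own level, in the same order. In electronic energy in the gas phase, the change from B3LYP-D3(BJ)/def2-SVP to B3LYP/6-31G(d)//B3LYP-D3(BJ)/def2-SVP raises the barrier, counted from the separated molecules, by 9.2 kcal/mol. In electronic energy in the gas phase, the change from B3LYP-D3(BJ)/def2-SVP to B3LYP-D3(BJ)/def2-TZVP//B3LYP-D3(BJ)/def2-SVP raises the barrier, counted from the separated molecules, by 3.2 kcal/mol. In electronic energy in the gas phase, the change from B3LYP-D3(BJ)/def2-SVP to ωB97M-V/def2-TZVP//B3LYP-D3(BJ)/def2-SVP raises the barrier, counted from the separated molecules, by 6.2 kcal/mol.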